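We begin at the reactant end of the path and read the drawing from the left: `C/[CH:6]=[CH:9]\[CH:3]=[O:7].CO[CH:8]=[CH2:1]>>CO[C@H:8]1[O:7][CH:3]=[CH:9][C@@H:6](C)[CH2:1]1`.

The step drawn here, read from left to right, is a hetero-Diels-Alder reaction of a heterodiene with an alkene.

On the left stands `C/[CH:6]=[CH:9]\[CH:3]=[O:7]`. Its backbone runs from C6 through C9 and C3 to O7. C6-C9 is drawn double, C9-C3 single and C3-O7 double. C6 carries the methyl group, and C3 is the aldehyde carbon. Next to it stands `[CH2:1]=[CH:8]OC`, with one carbon-carbon double bond, C1-C8. The methoxy group sits on C8, and C1 is a methylene end.

Now we read the right side of the drawing. Two bonds form, C6-C1 and O7-C8, so a ring of six atoms closes: C6, C9, C3, O7, C8 and C1. In that ring, C9-C3 rises to a double bond, while C6-C9, C3-O7 and C1-C8 each drops to a single bond. The methyl group stays on C6 and the methoxy group stays on C8, and C8 now holds two oxygen atoms. The transition state we follow is the exo one, with the methoxy group as the reference group.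

The drawing leaves open how high the path climbs and how the two new bonds share the work. We need two conventions on the board to follow it. Charges are IAO charges and bond orders are Wiberg bond orders in the IAO basis. Energies are given in electronic energy at B3LYP-D3(BJ)/def2-SVP in the gas phase and a barrier is counted from the complex of the two partners, unless something else is named.

Let us mark C6-C1 and O7-C8 on the path. 23% of the way along the stretch of the path in which the bonds change, the electronic energy at B3LYP-D3(BJ)/def2-SVP in the gas phase lies 16.1 kcal/mol above the complex of the two partners; C6-C1 measures 2.23 Å (bond order 0.26), O7-C8 measures 2.50 Å (0.09).

Where does the transition state lie? The transition state lies at 36% of the stretch of the path in which the bonds change. How high does it stand? The calculation gives a barrier that comes to 18.2 kcal/mol above the complex of the two partners, in electronic energy at B3LYP-D3(BJ)/def2-SVP in the gas phase. Beside it stands a barrier that comes to 22.7 kcal/mol above the complex of the two partners, in electronic energy at ωB97M-V/def2-TZVP//B3LYP-D3(BJ)/def2-SVP in the gas phase.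

Which of the two new bonds has come further at the transition state? At the transition state, C6-C1 is further along than O7-C8. How far have the two forming bonds come there? At the transition state the two forming bonds stand, on average, at 34% of their change in bond order; under 40% counts as early and over 60% as late, so it is early; the per cent of the stretch measures something else, the place on the way.

Do the two bonds change together or one after the other? Along the path O7-C8 lags behind C6-C1. Where does each of them reach the middle of its change? C6-C1 reaches half of its change at 36% of the stretch of the path in which the bonds change, and O7-C8 reaches half of its change at 65% of that stretch. For the step as a whole, the path has a single stage.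

Now we look at C6-C1 and O7-C8 once more. 97% of the way along the stretch of the path in which the bonds change, the electronic energy at B3LYP-D3(BJ)/def2-SVP in the gas phase lies 16.1 kcal/mol below the complex of the two partners; C6-C1 measures 1.54 Å (bond order 0.98), O7-C8 measures 1.59 Å (0.81).

From the point at 97% of that stretch the energy has 12.7 kcal/mol yet to fall to the minimum at the product end of the path. The path as a whole has a -28.8 kcal/mol reaction energy between the minima at the two ends of the path, in electronic energy at B3LYP-D3(BJ)/def2-SVP in the gas phase.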